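Which bonds have to be made and broken, by atom label, in `C=C[CH:5]=[C:2]=O.CCO[CH:4]=[CH2:7]>>C=C[C@H:5]1[C:2](=O)[CH2:7][C@@H:4]1OCC`, and what does each reacting atom carry?

As drawn, from left to right, this step is a [2+2] cycloaddition of a ketene with an alkene to a cyclobutanone.

Two bonds have to be made, C5-C4 and C2-C7. C5-C2 drops to a single bond, and C7-C4 drops to a single bond; both atom pairs stay linked, and no bond breaks.

One reactant is vinylketene, a chain of four carbons capped by an oxygen atom. C2 is the central carbon of its ketene unit: it has a double bond to oxygen and a double bond to C5, and it carries no hydrogen. C5 carries one hydrogen and the vinyl group. The carbon-carbon double bond of that vinyl group has no labelled atom and stands unchanged in the product as drawn.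

The other reactant is ethyl vinyl ether. Its double bond joins C4 and C7. C4 carries one hydrogen and the ethoxy group, bound through oxygen. C7 is the methylene end, with two hydrogens.

As drawn, the pairing links C5 of the ketene unit to the ethoxy-bearing C4, and the central C2 to the methylene end C7.

What is new in the product is a four-membered ring of carbon atoms, running C5, C2, C7, C4. C2 is now a ring carbonyl carbon, C7 a ring methylene, and C5 and C4 are neighbouring ring atoms, bearing the vinyl and the ethoxy group, each with one hydrogen. Both are stereocentres, drawn with a defined configuration.

Electronic energies in the gas phase, barriers from the separated molecules; both levels on geometries from B3LYP-D3(BJ)/def2-SVP.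

This step's barrier reads 16.3 kcal/mol at M06-2X/def2-TZVP and 16.4 kcal/mol at ωB97M-V/def2-TZVP, a move by +0.1 kcal/mol.

The 86 steps of its class computed alike show +0.1 kcal/mol in the median for that change, eight of ten between -0.5 kcal/mol and +0.5 kcal/mol: this step lies inside that span.

Between M06-2X/def2-TZVP and ωB97M-V/def2-TZVP the class's median move is small, +0.1 kcal/mol: on a next step of this class computed alike it is the allowance that counts: 0.6 kcal/mol around the barrier at M06-2X/def2-TZVP with the median added, as in eight of ten or more of these steps.

Held against this step: the sum, 16.4 kcal/mol, lies 0.0 kcal/mol from the barrier at ωB97M-V/def2-TZVP, 16.4 kcal/mol: inside the allowance.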